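`C[C-:6]=[N+:4]=[CH:7][N:5](C)[CH3:3]`

Question: how high is the barrier, and what does the transition state look like, when the methyl carbon C3 of `C[C-:6]=[N+:4]=[CH:7][N:5](C)[CH3:3]` moves from N5 to C6 to give `C/N=C\N=C(C)C`?

The forecaster could see the two drawn structures, the list of changing bonds, the level and the medium. It could see no energy, no optimised geometry and no bond order. The drawings themselves say this much. In the reactant, written with labels as `C[C-:6]=[N+:4]=[CH:7][N:5](C)[CH3:3]`, C3 is one of two methyl groups on the amino nitrogen N5. N5 is bonded to C7, C7 to N4, and N4 to C6. C6 carries a formal negative charge and a methyl group, and N4 carries a formal positive charge. In the product, `C[C:6](=[N:4]/[CH:7]=[N:5]\C)[CH3:3]`, no formal charge is left. C3-N5 breaks and C3-C6 forms, so C6 ends with two methyl groups and N5 keeps one. The chain between them is redrawn as well, with the double bond from C6 to N4 kept, C7-N4 dropping to a single bond, and a new double bond from C7 to N5.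

The forecaster pictured the step as a displacement at a saturated carbon. It reasoned that C6 attacks C3 while the bond to N5 lengthens. In the forecaster's view C3 would sit between the two atoms at the saddle point, with both partial bonds long. The forecaster argued that the loss of the charge separation should release a great deal of energy, so that the transition state should come early. From this the forecaster inferred that the breaking bond would be stretched only moderately, and that the forming bond would still be long. Against the driving force the forecaster thought that the methyl group would have to be handed across a chain of four atoms. It reasoned that such a transfer should be costly even when energy is released, and that the barrier would reflect this cost.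

Now the calculation, beginning with the geometry. For the breaking bond, the starting point is a C3-N5 distance of 1.45 Å at the reactant end of the path. At the saddle point the optimised structure has a C3-N5 distance of 2.10 Å at the transition state. On this length: the forecast of 1.95 Å for C3-N5 was 0.15 Å too short, which counts as a hit. The forming bond comes next, and the same structure shows a C3-C6 distance of 2.46 Å. The forecast of 2.30 Å for C3-C6 was 0.16 Å too short. The path closes this contact to a C3-C6 distance of 1.51 Å at the product end of the path.

How far have the bonds changed at that point? A convention is needed here: charges are IAO charges and bond orders are Wiberg bond orders in the IAO basis, at B3LYP-D3(BJ)/def2-SVP. The migrating carbon keeps a C3-N5 bond order of 0.50 at the transition state and has a C3-C6 bond order of 0.38. Expressed as progress, C3-N5 stands at 51% of its change in bond order, and C3-C6 stands at 38% of its change in bond order. The chain takes part too, with a C7-N5 bond order of 1.42 and a C7-N4 bond order of 1.33. As a mean, on average the two forming and breaking bonds stand at 45% of their change in bond order. The analysis also returns a synchronicity of 0.85 at the transition state, and along the path the bonds change in one stage. As to where the saddle point lies on the path, the blind forecast that the transition state would be early does not hold: this is a central transition state.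

The charges can be followed atom by atom. The migrating carbon starts as C3 with a charge of -0.28 e at the reactant end of the path and becomes C3 with a charge of -0.43 e at the transition state. The receiving carbon starts as C6 with a charge of -0.10 e at the reactant end of the path and becomes C6 with a charge of 0.07 e at the transition state. The nitrogen that gives up the methyl group starts as N5 with a charge of -0.18 e at the reactant end of the path and becomes N5 with a charge of -0.26 e at the transition state.

Last come the energies, and for them energies are given in electronic energy at ωB97M-V/def2-TZVP//B3LYP-D3(BJ)/def2-SVP in the gas phase, unless something else is named, and a barrier is counted from the minimum at the reactant end of the path. Across the whole step the computed result is a reaction energy in electronic energy between the minima at the two ends of the path at ωB97M-V/def2-TZVP//B3LYP-D3(BJ)/def2-SVP in the gas phase that comes to -43.5 kcal/mol. The climb to the saddle point comes out as a 64.8 kcal/mol barrier in electronic energy above the minimum at the reactant end of the path at ωB97M-V/def2-TZVP//B3LYP-D3(BJ)/def2-SVP in the gas phase. Set against that value, the blind forecast of 32.0 kcal/mol for the barrier in electronic energy above the minimum at the reactant end of the path at ωB97M-V/def2-TZVP//B3LYP-D3(BJ)/def2-SVP in the gas phase was 32.8 kcal/mol too low.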